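I start with the bonds to make and break in `CCC[C:9]#[N+:2][CH2-:5].C/[N:6]=[CH:7]/CC(F)(F)F>>CCC[C:9]1=[N:2][CH2:5][N:6](C)[C@H:7]1CC(F)(F)F`. C9-C7 forms. C5-N6 forms. C7-N6 drops to a single bond, and C9-N2 drops from a triple to a double bond. C9 carries the propyl chain. C7 carries a methylene with the trifluoromethyl group on it. N6 carries a methyl group. The product has a five-membered ring.

The step drawn here, read from left to right, is a 1,3-dipolar cycloaddition of a nitrile ylide to an imine.

I want the barrier of this step. What do I mean by that word? Which kind of energy do I quote? What happens to the number on the same geometries at another level? What does a continuum medium do to it? I take these in turn.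

I fix my terms now: what follows is electronic energy at ωB97M-V/def2-TZVP on geometries from B3LYP-D3(BJ)/def2-SVP in the gas phase, with each barrier counted from the separated molecules, wherever nothing else is named. The saddle point stands at a barrier of 4.9 kcal/mol in electronic energy above the separated molecules at ωB97M-V/def2-TZVP//B3LYP-D3(BJ)/def2-SVP in the gas phase. That is my starting number.

Now I walk up the kinds of energy, one rung at a time. The first rung has a barrier of 6.2 kcal/mol in electronic energy with zero-point energy above the separated molecules at ωB97M-V/def2-TZVP//B3LYP-D3(BJ)/def2-SVP in the gas phase. The second rung has a barrier of 5.8 kcal/mol in enthalpy above the separated molecules at ωB97M-V/def2-TZVP//B3LYP-D3(BJ)/def2-SVP in the gas phase.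

Free energy is next, and I pin down the term first. The free energy of activation is the difference in free energy between the saddle point and the separated starting molecules in a chosen standard state.

The calculation places the saddle point at a barrier of 18.3 kcal/mol in free energy (harmonic, 1 atm) above the separated molecules at ωB97M-V/def2-TZVP//B3LYP-D3(BJ)/def2-SVP in the gas phase. I switch the treatment of the low modes and write down a barrier of 19.6 kcal/mol in free energy (low modes after Grimme, 1 atm) above the separated molecules at ωB97M-V/def2-TZVP//B3LYP-D3(BJ)/def2-SVP in the gas phase. I switch the standard state alone and write down a barrier of 16.4 kcal/mol in free energy (harmonic, 1 M) above the separated molecules at ωB97M-V/def2-TZVP//B3LYP-D3(BJ)/def2-SVP in the gas phase. With both switches on, I have a barrier of 17.7 kcal/mol in free energy (low modes after Grimme, 1 M) above the separated molecules at ωB97M-V/def2-TZVP//B3LYP-D3(BJ)/def2-SVP in the gas phase.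

I can read the same rungs as shifts on the level of the geometries. I begin with the zero-point rung: at B3LYP-D3(BJ)/def2-SVP in the gas phase, electronic energy with zero-point energy in place of electronic energy raises the barrier, counted from the separated molecules, by 1.3 kcal/mol. For enthalpy, at B3LYP-D3(BJ)/def2-SVP in the gas phase, enthalpy in place of electronic energy moves the barrier, counted from the separated molecules, by 0.9 kcal/mol: the two values count as about the same. For free energy, at B3LYP-D3(BJ)/def2-SVP in the gas phase, free energy (harmonic, 1 atm) in place of electronic energy raises the barrier, counted from the separated molecules, by 13.4 kcal/mol.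

Now I keep the geometries and change the level. With the saddle point and the minima on both sides kept as optimised at B3LYP-D3(BJ)/def2-SVP, the barrier in electronic energy above the separated molecules in the gas phase comes to 2.2 kcal/mol at B3LYP-D3(BJ)/def2-SVP, 5.5 kcal/mol at M06-2X/def2-TZVP, 2.9 kcal/mol at PBE0-D3(BJ)/def2-TZVP, 4.6 kcal/mol at ωB97X-D/6-311+G(d,p) and 4.9 kcal/mol at ωB97M-V/def2-TZVP.

How far does each stand from the level of the geometries? I take them one by one. Set against B3LYP-D3(BJ)/def2-SVP, M06-2X/def2-TZVP//B3LYP-D3(BJ)/def2-SVP raises the barrier, counted from the separated molecules, by 3.3 kcal/mol; both barriers are in electronic energy in the gas phase. Next, set against B3LYP-D3(BJ)/def2-SVP, ωB97X-D/6-311+G(d,p)//B3LYP-D3(BJ)/def2-SVP raises the barrier, counted from the separated molecules, by 2.4 kcal/mol; both barriers are in electronic energy in the gas phase. And then, set against B3LYP-D3(BJ)/def2-SVP, PBE0-D3(BJ)/def2-TZVP//B3LYP-D3(BJ)/def2-SVP moves the barrier, counted from the separated molecules, by 0.7 kcal/mol: the two values count as about the same; both barriers are in electronic energy in the gas phase.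

I turn to the medium, with two continuum models and two media to try. For the first pair, the barrier, counted from the separated molecules, moves by 0.5 kcal/mol on the way from the gas phase into a conductor-like polarizable continuum model of acetonitrile, at B3LYP-D3(BJ)/def2-SVP, in electronic energy: the two values count as about the same. Then, the barrier, counted from the separated molecules, moves by 0.6 kcal/mol on the way from the gas phase into the SMD (solvation model based on density) continuum model of acetonitrile, at B3LYP-D3(BJ)/def2-SVP, in electronic energy: the two values count as about the same. I move to the other medium, where the barrier, counted from the separated molecules, moves by 0.3 kcal/mol on the way from the gas phase into a conductor-like polarizable continuum model of toluene, at B3LYP-D3(BJ)/def2-SVP, in electronic energy: the two values count as about the same. And with its second model, the barrier, counted from the separated molecules, moves by 0.5 kcal/mol on the way from the gas phase into the SMD (solvation model based on density) continuum model of toluene, at B3LYP-D3(BJ)/def2-SVP, in electronic energy: the two values count as about the same.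

Where does the step lead? The path ends with a -62.7 kcal/mol reaction energy in electronic energy between the minima at the two ends of the path at ωB97M-V/def2-TZVP//B3LYP-D3(BJ)/def2-SVP in the gas phase. The calculation also returns a -55.1 kcal/mol reaction energy in electronic energy between the minima at the two ends of the path at B3LYP-D3(BJ)/def2-SVP in the gas phase.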